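The two alcohols `N#C[CH2:6][CH2:5][CH2:9][OH:3]` and `[CH3:6][CH2:5][CH2:9][OH:3]` differ in one group, the one on C6: the cyano member carries a cyano group there and the hydrogen member a hydrogen. C6 is itself a reacting atom: it gives up H6 to H3, the hydrogen of the hydroxyl group on O3. The reacting atoms H3, O3, C9, C5, C6 and H6 form a ring of six atoms at the transition state. One bond forms, the one between the two hydrogens, and three break: O3-H3, C6-H6 and the carbon-carbon bond between C5 and C9. C5-C6 rises to a double bond and so does O3-C9, which gives formaldehyde and dihydrogen in both members. The alkene is `C=CC#N` for the cyano member and `C=C` for the hydrogen member.

From these structures the forecaster reasoned that two effects would pull against each other. The hydrogen leaving C6 should be hydride-like, and C6 should acquire some electron deficiency. The forecaster argued that a strongly electron-withdrawing cyano group on that carbon would resist this and tend to raise the barrier. Against this, the cyano group would conjugate with the developing double bond between C6 and C5, and that conjugation would stabilise the transition state. It was also expected to weaken the C6-H6 bond and ease the transfer of H6. The forecaster concluded that conjugation would outweigh the polar penalty, and it reasoned that the electron withdrawal would cancel part of the gain. The cyano member should therefore have the lower barrier, and the forecaster guessed a figure for the gap.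

The level is ωB97M-V/def2-TZVP//B3LYP-D3(BJ)/def2-SVP in the gas phase and the energies are given in electronic energy, unless something else is named; a barrier is counted from the minimum at the reactant end of the path. On the direction of the effect, the blind forecast that the cyano member would have the lower barrier does not hold: the barrier in electronic energy above the minimum at the reactant end of the path at ωB97M-V/def2-TZVP//B3LYP-D3(BJ)/def2-SVP in the gas phase for the hydrogen member, 92.1 kcal/mol, is lower than that for the cyano member, 96.5 kcal/mol. The blind forecast of 2.0 kcal/mol for the gap by which the cyano member would lie below the other, both barriers taken in electronic energy above the minimum at the reactant end of the path at ωB97M-V/def2-TZVP//B3LYP-D3(BJ)/def2-SVP in the gas phase, came out 6.4 kcal/mol too large. For the pair, the barrier in electronic energy above the minimum at the reactant end of the path at ωB97M-V/def2-TZVP//B3LYP-D3(BJ)/def2-SVP in the gas phase of the cyano member lies 4.4 kcal/mol above that of the hydrogen member.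

The varied group stands on C6. The transition states can now be read bond by bond, with C6-H6 as the bond to ask about next. On that carbon, C6-H6 at the transition state of the cyano member, 1.68 Å, is longer than that bond at the transition state of the hydrogen member, 1.62 Å. C5 is the neighbour of C6, and the bond it shares with C9 comes up next. There, C9-C5 at the transition state of the cyano member, 2.17 Å, is shorter than C5-C9 at the transition state of the hydrogen member, 2.23 Å. At the oxygen, O3-H3 at the transition state of the hydrogen member, 1.40 Å, and that bond at the transition state of the cyano member, 1.37 Å, are about the same. Between the two hydrogens, H6-H3 at the transition state of the hydrogen member, 0.88 Å, and H3-H6 at the transition state of the cyano member, 0.89 Å, are about the same.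

For the progress of the bonds, the bond orders are of Wiberg's kind, in the IAO basis, at B3LYP-D3(BJ)/def2-SVP. The mean share of their change in bond order that the four forming and breaking bonds have made at the transition state of the hydrogen member, 65%, and that at the transition state of the cyano member, 64%, are about the same. As for how evenly the bonds change, the synchronicity at the transition state of the hydrogen member, 0.96, and that at the transition state of the cyano member, 0.96, are about the same. At the transition state of the hydrogen member, C6-H6 and O3-H3 are about equally far along. Along the path, the transition state is late in both members. For the three fragments, the reaction energy in electronic energy between the minima at the two ends of the path at ωB97M-V/def2-TZVP//B3LYP-D3(BJ)/def2-SVP in the gas phase for the hydrogen member, 55.7 kcal/mol, is higher than that for the cyano member, 53.9 kcal/mol.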